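`C[C:7](=[CH2:1])[C:2](C)=[O:5].C1C[CH:8]=[CH:9]O1`

Methyl groups sit on C7 and on C2 of `C[C:7](=[CH2:1])[C:2](C)=[O:5]`: C7 carries one beside its methylene end C1, and C2 carries one beside the carbonyl oxygen O5. In `C1C[CH:8]=[CH:9]O1` the ring oxygen sits directly on C9, and C8 has a ring methylene next to it; C8 and C9 each carry one hydrogen. The step as drawn runs to `C[C:7]1=[C:2](C)[O:5][C@H:9]2OCC[C@H:8]2[CH2:1]1`. The step drawn here, read from left to right, is a hetero-Diels-Alder reaction of a heterodiene with an alkene. In the heterodiene, C1, C7, C2 and O5 make a chain of four atoms, with double bonds C1-C7 and C2-O5 at its ends and the single bond C7-C2 in the middle. The alkene brings C8 and C9, the two doubly bonded carbons of its five-membered ring. Two bonds form in this step: C1-C8 joins the methylene end of the chain to the carbon that bears the ring methylene, and O5-C9 joins the carbonyl oxygen to the carbon that bears the ring oxygen. C1-C7 drops to a single bond. C2-O5 drops to a single bond. C8-C9 drops to a single bond. C7-C2 rises to a double bond. At the saddle point the reacting atoms form a ring of six atoms, and the shape is endo. The product has a new six-membered ring of C1, C7, C2, O5, C9 and C8, which shares C8 and C9 with the old five-membered ring. C9 now bears two oxygens, O5 and the ring oxygen, and C8 now bears C1; the methyl groups stay on C7 and C2, the two ends of the new ring's double bond. Geometries from B3LYP-D3(BJ)/def2-SVP; on them electronic energies in the gas phase, barriers from the separated molecules. This step's barrier reads 13.5 kcal/mol at B3LYP-D3(BJ)/def2-SVP and 18.4 kcal/mol at B3LYP-D3(BJ)/def2-TZVP, a move by +4.9 kcal/mol. Its class, 153 steps computed alike, has a median of +3.8 kcal/mol for that change, with eight of ten from +3.0 kcal/mol to +4.5 kcal/mol: this step lies over the upper end of that span. The barrier at B3LYP-D3(BJ)/def2-SVP with the class's median added came within 0.8 kcal/mol of the barrier at B3LYP-D3(BJ)/def2-TZVP in eight of ten or more of these steps: allow for as much on a next step of the class. This step's own sum, 17.3 kcal/mol, misses its barrier at B3LYP-D3(BJ)/def2-TZVP by 1.1 kcal/mol: more than the allowance; with nothing added the two barriers lie 4.9 kcal/mol apart; this step is one of the 153 steps counted.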